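`O=[C:6]1[C@H:4]2[C@H](c3ccc(Br)cc3)C[C@H:3]([CH:7]=[CH:1]2)[O:9]1`

C4-C6 and C3-O9 are the two bonds that have to break, and no bond between atoms not yet joined has to be made, in this reaction: `O=[C:6]1[C@H:4]2[C@H](c3ccc(Br)cc3)C[C@H:3]([CH:7]=[CH:1]2)[O:9]1>>O=[C:6]=[O:9].Brc1ccc([C@@H]2C[CH:3]=[CH:7][CH:1]=[CH:4]2)cc1`. The step drawn here, read from left to right, is a retro-Diels-Alder loss of carbon dioxide from the bicyclic adduct of a 2-pyrone and an alkene.

What does the reactant look like? It is a bicyclic lactone with two bridgehead carbons, C3 and C4, each bearing one hydrogen and joined by three bridges of two atoms each. Any two of those bridges make a six-membered ring. Which atoms form the first bridge? That is the lactone: C6 carries the carbonyl oxygen and is bonded to C4, while the ring oxygen O9 joins C6 to C3. The second bridge is the carbon-carbon double bond between C1 and C7, with C1 bonded to C4 and C7 bonded to C3. The third is saturated: a methine carbon bearing the para-bromophenyl group is bonded to C4, and a methylene carbon is bonded to C3.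

And what is new in the products? The lactone bridge departs as carbon dioxide, in which O9-C6 rises to a double bond. In the remaining six-membered carbon ring, C4-C1 and C7-C3 each rise to a double bond, and C1-C7 drops to a single bond. That gives a conjugated diene with C3 and C4 as its two ends.

On geometries from B3LYP-D3(BJ)/def2-SVP throughout: electronic energies in the gas phase, with barriers from the reactant at its lowest located minimum. This step's barrier is 31.9 kcal/mol at B3LYP/def2-SVP and 31.5 kcal/mol at B3LYP-D3(BJ)/def2-SVP: it moves by -0.4 kcal/mol. Of its class 244 steps are computed alike: for them that move has a median of -0.3 kcal/mol, and eight of ten lie between -0.7 kcal/mol and +0.2 kcal/mol: this step lies inside that span. The class's median move is small, -0.3 kcal/mol, so it is the allowance that counts; the barrier at B3LYP-D3(BJ)/def2-SVP of a next step computed alike is estimated by its barrier at B3LYP/def2-SVP with the class's median added, give or take 0.5 kcal/mol: eight of ten or more of the counted steps lay inside. Taken as it is, this step's barrier at B3LYP/def2-SVP misses the one at B3LYP-D3(BJ)/def2-SVP by 0.4 kcal/mol; with the median added the sum reads 31.6 kcal/mol and misses by 0.1 kcal/mol: within the allowance. This step belongs to the 244 steps counted.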